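`C/[C:4](=[CH:1]/[CH:5]=[N:9]/c1ccoc1)[O:7][SiH:6](C)C>>C[C:4](/[CH:1]=[CH:5]\[N:9](c1ccoc1)[SiH:6](C)C)=[O:7]`

`CC/[N:9]=[CH:5]/[CH:1]=[C:4](/C)[O:7][SiH:6](C)C>>CC[N:9](/[CH:5]=[CH:1]\[C:4](C)=[O:7])[SiH:6](C)C`

Each of the two reactions drawn here, read from left to right, is a 1,5-shift of a silyl group from oxygen to nitrogen.

The two structures differ at one place, the group on N9: a 3-furyl group in the 3-furyl member, an ethyl group in the ethyl member. The 3-furyl group is a five-membered ring of four carbon atoms and one oxygen atom, attached through a ring carbon; the ethyl group is an open chain of two carbon atoms. Everything else is shared. Each reactant has a backbone in which N9 is double-bonded to C5, C5 is singly bonded to C1, and C1 is double-bonded to C4. C4 carries a methyl group and O7, and O7 carries Si6, the silicon atom of a dimethylsilyl group. The reactant thus combines an imine with a silyl enol ether. In both reactions N9-Si6 forms and O7-Si6 breaks. C4-O7 rises to a double bond, C1-C4 drops to a single bond, C5-C1 rises to a double bond, and N9-C5 drops to a single bond. N9 gains a bond, so the varied group stands directly on a reacting atom. Each product is an enaminone: a methyl ketone linked through the C5-C1 double bond to N9, which holds both the dimethylsilyl group and the varied group.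

All barriers here are electronic energies in the gas phase; the geometries come from B3LYP-D3(BJ)/def2-SVP for both levels; a barrier means, for both members, the height above the reactant at its lowest located minimum; a gap is called only where it is larger than 1.0 kcal/mol. At M06-2X/def2-TZVP, the 3-furyl member has a barrier of 6.2 kcal/mol and the ethyl member one of 3.3 kcal/mol; the ethyl member's is the lower by 2.9 kcal/mol. The 3-furyl member's barrier stands at 4.9 kcal/mol and the ethyl member's at 2.5 kcal/mol at ωB97M-V/def2-TZVP; the gap is 2.4 kcal/mol, and the lower barrier is the ethyl member's. The change from M06-2X/def2-TZVP to ωB97M-V/def2-TZVP moves the 3-furyl member's barrier by -1.3 kcal/mol and the ethyl member's by -0.8 kcal/mol; taken as the ethyl member's barrier less the 3-furyl member's, the gap is -2.9 kcal/mol at M06-2X/def2-TZVP and -2.4 kcal/mol at ωB97M-V/def2-TZVP, a move of 0.5 kcal/mol. With 72 pairs of 62 reactions of this class counted, by size, the median move is 1.3 kcal/mol for a barrier and 0.4 kcal/mol for a gap, and eight gaps of ten move by 0.7 kcal/mol or less; the order that is called at M06-2X/def2-TZVP, in 51 pairs, stands at ωB97M-V/def2-TZVP in 50, is turned round in none and is too close to call in 1; this pair is among those counted. Where a further pair of the class comes in, the gap at M06-2X/def2-TZVP stands for the gap at ωB97M-V/def2-TZVP, give or take 0.7 kcal/mol in eight cases of ten; against a gap's 0.4 kcal/mol, a barrier's own median move is 1.3 kcal/mol: twice as much or more; these numbers are on the change of level alone, not on how true either level is. Here the gap moves by 0.5 kcal/mol, which is within the allowance of 0.7 kcal/mol; the ethyl member has the lower barrier at M06-2X/def2-TZVP and at ωB97M-V/def2-TZVP alike: the order holds.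

How often such an estimate holds was counted on some computed cases of the class; for further cases it may hold less often.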